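`c1cncc(-c2ccc[c:1]([N:3]=[N+:8]=[N-:4])[n:7]2)c1`

One ring position changes in this series, and nothing else: the carbon of the pyridine ring that is bonded to N7 on the side away from C1. Eleven groups are tried there: 3-pyridyl, 3-furyl, a saturated ring with two oxygens, acetyl(methyl)amino, 2-furyl, acetyl, trifluoroacetyl, bromo, dimethylcarbamoyl, methoxycarbonyl and fluoro.

Before any number, a careful reader asks what exactly is being compared. Every member carries an azide group on C1, with N3 bonded to the ring, N8 in the middle and N4 at the end, and N7 is the ring nitrogen bonded to C1. The step has one form throughout, written here for the 3-pyridyl member: `c1cncc(-c2ccc[c:1]([N:3]=[N+:8]=[N-:4])[n:7]2)c1>>c1cncc(-c2ccc[c:1]3[n:3][n:8][n:4][n:7]23)c1`. One new bond forms, N7-N4. No bond breaks. The drawn product `c1cncc(-c2cccc3nnnn23)c1` holds a five-membered ring of four nitrogens and one carbon, sharing an edge with the ring that carried the azide group.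

What differs, then, and where does it stand relative to the reacting atoms? Each group is attached directly to a ring carbon bonded to N7, the atom that takes up the new bond. The attaching atom of the group is therefore two bonds from N7. As drawn, the groups sort by that attaching atom. Three are unsaturated rings joined through a ring carbon: the 3-pyridyl group in `[N-]=[N+]=Nc1cccc(-c2cccnc2)n1`, the 3-furyl group in `[N-]=[N+]=Nc1cccc(-c2ccoc2)n1` and the 2-furyl group in `[N-]=[N+]=Nc1cccc(-c2ccco2)n1`. Four are joined through a carbonyl carbon: acetyl, trifluoroacetyl, dimethylcarbamoyl and methoxycarbonyl. The saturated ring group in `[N-]=[N+]=Nc1cccc(C2OCCO2)n1` is joined through the carbon between its two oxygens. The acetyl(methyl)amino group in `CC(=O)N(C)c1cccc(N=[N+]=[N-])n1` is joined through nitrogen. The bromo and fluoro members, `[N-]=[N+]=Nc1cccc(Br)n1` and `[N-]=[N+]=Nc1cccc(F)n1`, have a halogen atom on the ring itself.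

A drawing stops there. Three questions stay open. Does the closure release energy in all eleven members? Does the barrier move with that energy? Does a charge at the transition state move with the barrier?

Each answer needs a computed energy, and the terms have to be fixed beforehand: energies are given in electronic energy at ωB97M-V/def2-TZVP//B3LYP-D3(BJ)/def2-SVP in the gas phase, unless something else is named, and a barrier is counted from the reactant at its lowest located minimum.

The sign of the reaction energy comes before anything else. Take the 3-pyridyl and 3-furyl groups, which show a reaction energy of -2.7 kcal/mol in electronic energy between the separate, relaxed molecules of the two sides at ωB97M-V/def2-TZVP//B3LYP-D3(BJ)/def2-SVP in the gas phase for the 3-pyridyl member and a reaction energy of -4.7 kcal/mol in electronic energy between the separate, relaxed molecules of the two sides at ωB97M-V/def2-TZVP//B3LYP-D3(BJ)/def2-SVP in the gas phase for the 3-furyl member. What happens with a saturated ring or an amide nitrogen attached? The calculation places a reaction energy of -4.1 kcal/mol in electronic energy between the separate, relaxed molecules of the two sides at ωB97M-V/def2-TZVP//B3LYP-D3(BJ)/def2-SVP in the gas phase for the 1,3-dioxolan-2-yl member beside a reaction energy of -0.6 kcal/mol in electronic energy between the separate, relaxed molecules of the two sides at ωB97M-V/def2-TZVP//B3LYP-D3(BJ)/def2-SVP in the gas phase for the acetyl(methyl)amino member. The other furyl attachment and the plain ketone come next, with a reaction energy of -3.7 kcal/mol in electronic energy between the separate, relaxed molecules of the two sides at ωB97M-V/def2-TZVP//B3LYP-D3(BJ)/def2-SVP in the gas phase for the 2-furyl member and a reaction energy of -0.5 kcal/mol in electronic energy between the separate, relaxed molecules of the two sides at ωB97M-V/def2-TZVP//B3LYP-D3(BJ)/def2-SVP in the gas phase for the acetyl member. What of the ketone with three fluorines, and of a halogen on the ring? Here the closure shows a reaction energy of 3.7 kcal/mol in electronic energy between the separate, relaxed molecules of the two sides at ωB97M-V/def2-TZVP//B3LYP-D3(BJ)/def2-SVP in the gas phase for the trifluoroacetyl member and a reaction energy of 0.7 kcal/mol in electronic energy between the separate, relaxed molecules of the two sides at ωB97M-V/def2-TZVP//B3LYP-D3(BJ)/def2-SVP in the gas phase for the bromo member. The amide and ester carbonyl groups stand at a reaction energy of -3.2 kcal/mol in electronic energy between the separate, relaxed molecules of the two sides at ωB97M-V/def2-TZVP//B3LYP-D3(BJ)/def2-SVP in the gas phase for the dimethylcarbamoyl member and a reaction energy of -0.2 kcal/mol in electronic energy between the separate, relaxed molecules of the two sides at ωB97M-V/def2-TZVP//B3LYP-D3(BJ)/def2-SVP in the gas phase for the methoxycarbonyl member. One member remains, with fluorine on the ring carbon, and its closure has a reaction energy of 5.7 kcal/mol in electronic energy between the separate, relaxed molecules of the two sides at ωB97M-V/def2-TZVP//B3LYP-D3(BJ)/def2-SVP in the gas phase for the fluoro member.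

With eleven values in view, what can be said of the barrier against them? Across the series the barrier in electronic energy above the reactant at its lowest located minimum at ωB97M-V/def2-TZVP//B3LYP-D3(BJ)/def2-SVP in the gas phase goes up as the reaction energy in electronic energy between the separate, relaxed molecules of the two sides at ωB97M-V/def2-TZVP//B3LYP-D3(BJ)/def2-SVP in the gas phase goes up. In numbers, a line through the 11 members gives the barrier in electronic energy above the reactant at its lowest located minimum at ωB97M-V/def2-TZVP//B3LYP-D3(BJ)/def2-SVP in the gas phase a slope of 0.4 kcal/mol per kcal/mol against the reaction energy in electronic energy between the separate, relaxed molecules of the two sides at ωB97M-V/def2-TZVP//B3LYP-D3(BJ)/def2-SVP in the gas phase, with r squared 0.92 and a scatter of 0.4 kcal/mol.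

A sceptic does not trust a line until it has been made to forecast a point it never saw. Hold out the fluoro member: a line against the reaction energy in electronic energy between the separate, relaxed molecules of the two sides at ωB97M-V/def2-TZVP//B3LYP-D3(BJ)/def2-SVP in the gas phase that was fitted without the fluoro member puts the barrier in electronic energy above the reactant at its lowest located minimum at ωB97M-V/def2-TZVP//B3LYP-D3(BJ)/def2-SVP in the gas phase of that member at 23.3 kcal/mol, which came out 0.2 kcal/mol too low.

Now the barriers themselves, taken side by side. For two of the unsaturated rings, the barrier in electronic energy above the reactant at its lowest located minimum at ωB97M-V/def2-TZVP//B3LYP-D3(BJ)/def2-SVP in the gas phase for the 3-pyridyl member, 19.9 kcal/mol, and that for the 3-furyl member, 19.5 kcal/mol, are about the same. Set the remaining furyl group beside the acetyl group, and the barrier in electronic energy above the reactant at its lowest located minimum at ωB97M-V/def2-TZVP//B3LYP-D3(BJ)/def2-SVP in the gas phase for the 2-furyl member, 19.9 kcal/mol, and that for the acetyl member, 20.7 kcal/mol, are about the same. For the saturated ring and the group joined through nitrogen, the barrier in electronic energy above the reactant at its lowest located minimum at ωB97M-V/def2-TZVP//B3LYP-D3(BJ)/def2-SVP in the gas phase for the 1,3-dioxolan-2-yl member, 20.1 kcal/mol, is lower than that for the acetyl(methyl)amino member, 21.3 kcal/mol. The amide and ester carbonyl groups make a pair of their own: the barrier in electronic energy above the reactant at its lowest located minimum at ωB97M-V/def2-TZVP//B3LYP-D3(BJ)/def2-SVP in the gas phase for the dimethylcarbamoyl member, 20.2 kcal/mol, and that for the methoxycarbonyl member, 20.3 kcal/mol, are about the same. The calculation places the bromo group at a barrier for the bromo member of 21.7 kcal/mol in electronic energy above the reactant at its lowest located minimum at ωB97M-V/def2-TZVP//B3LYP-D3(BJ)/def2-SVP in the gas phase. Two members are left, and the highest barriers in electronic energy above the reactant at its lowest located minimum at ωB97M-V/def2-TZVP//B3LYP-D3(BJ)/def2-SVP in the gas phase in the series are about the same: 23.5 kcal/mol for the fluoro member and 22.9 kcal/mol for the trifluoroacetyl member. The whole series spans a range of 4.0 kcal/mol between the lowest and the highest value of the barrier in electronic energy above the reactant at its lowest located minimum at ωB97M-V/def2-TZVP//B3LYP-D3(BJ)/def2-SVP in the gas phase in the series.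

Does the reaction energy go along with the barrier here?

Among the eleven members, in every pair that differs in both, the lower barrier in electronic energy above the reactant at its lowest located minimum at ωB97M-V/def2-TZVP//B3LYP-D3(BJ)/def2-SVP in the gas phase goes with the lower reaction energy between the separate, relaxed molecules of the two sides; in one further pair the barrier differs though the reaction energy does not.

Next comes the saddle point itself, and again the terms need fixing: the bond orders are of Wiberg's kind, in the IAO basis and the charges are IAO charges, at B3LYP-D3(BJ)/def2-SVP. Where along the path does it stand? For one of the halogen members, the transition state of the fluoro member is central, and for the other, the transition state of the bromo member is early. Among the carbonyl groups, the transition state of the trifluoroacetyl member is central, and the transition state of the acetyl member is early.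

Now a charge, on the atom at the azide end. N4 is one of the two atoms joined by the new bond, and its charge can be set side by side across all members. In rising order of the charge on N4 at the transition state: the acetyl(methyl)amino member, -0.10 e, and the 1,3-dioxolan-2-yl member, -0.09 e, and the 2-furyl member, -0.09 e, and the 3-furyl member, -0.09 e, and the 3-pyridyl member, -0.09 e, and the acetyl member, -0.09 e, and the dimethylcarbamoyl member, -0.09 e, about the same; the bromo member, -0.06 e, and the fluoro member, -0.06 e, and the methoxycarbonyl member, -0.06 e, and the trifluoroacetyl member, -0.06 e, about the same.

Does the charge on N4 at the transition state go along with the barrier?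

Among the eleven members, in every pair that differs in both, the lower barrier in electronic energy above the reactant at its lowest located minimum at ωB97M-V/def2-TZVP//B3LYP-D3(BJ)/def2-SVP in the gas phase goes with the more negative charge on N4 at the transition state; in eleven further pairs the barrier differs though that charge does not.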